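`O=[N+]([O-])c1cccc([C@@H:7]2[CH2:8][CH:6]=[N:9]2)c1`

I begin with the ring. Four atoms make it up: C7, C8, C6 and N9. C7 carries one hydrogen and a benzene ring, and that benzene ring has a nitro group meta to C7. The nitro group is bonded to no reacting atom. C8 is a methylene carbon between C7 and C6. C6 carries one hydrogen and is double-bonded to N9, and N9 closes the ring back to C7.

Here is the step as drawn: `O=[N+]([O-])c1cccc([C@@H:7]2[CH2:8][CH:6]=[N:9]2)c1>>O=[N+]([O-])c1cccc(/[CH:7]=[N:9]\[CH:6]=[CH2:8])c1`.

The step drawn here, read from left to right, is a four-electron ring opening of a 1-azetine.

Now I read the bond changes off the two drawings. C8-C7 breaks. C8-C6 rises to a double bond. N9-C7 rises to a double bond. C6-N9 drops to a single bond. The ring is gone, and an open chain stands in its place, with the benzene ring on C7 at one end and a methylene end at C8 at the other.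

That settles the bonds. Now I turn to the energy. How high is the saddle point between these two structures? Which number do I mean when I say the barrier? Does that number move with the kind of energy? Does it move with the starting point of the count? And where does the step end up?

I fix my convention: energies are given in electronic energy at ωB97M-V/def2-TZVP//B3LYP-D3(BJ)/def2-SVP in the gas phase, unless something else is named, and a barrier is counted from the reactant at its lowest located minimum. My base case is settled with that. For this ring opening, the calculation gives a barrier in electronic energy above the reactant at its lowest located minimum at ωB97M-V/def2-TZVP//B3LYP-D3(BJ)/def2-SVP in the gas phase that comes to 39.5 kcal/mol.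

I take the kinds of energy one at a time. Zero-point energy is the vibrational energy that a molecule holds even in its lowest state. With that term included, I write down a barrier in electronic energy with zero-point energy above the reactant at its lowest located minimum at ωB97M-V/def2-TZVP//B3LYP-D3(BJ)/def2-SVP in the gas phase that comes to 37.7 kcal/mol. Next the step has a barrier in enthalpy above the reactant at its lowest located minimum at ωB97M-V/def2-TZVP//B3LYP-D3(BJ)/def2-SVP in the gas phase that comes to 37.6 kcal/mol. After that I note a barrier in free energy (harmonic, 1 atm) above the reactant at its lowest located minimum at ωB97M-V/def2-TZVP//B3LYP-D3(BJ)/def2-SVP in the gas phase that comes to 38.0 kcal/mol. Then I change the treatment of the low modes. The calculation now places a barrier in free energy (low modes after Grimme, 1 atm) above the reactant at its lowest located minimum at ωB97M-V/def2-TZVP//B3LYP-D3(BJ)/def2-SVP in the gas phase that comes to 37.8 kcal/mol.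

The standard state is the last switch. For the harmonic treatment I note a barrier in free energy (harmonic, 1 M) above the reactant at its lowest located minimum at ωB97M-V/def2-TZVP//B3LYP-D3(BJ)/def2-SVP in the gas phase that comes to 38.0 kcal/mol. For the treatment of the low modes I note a barrier in free energy (low modes after Grimme, 1 M) above the reactant at its lowest located minimum at ωB97M-V/def2-TZVP//B3LYP-D3(BJ)/def2-SVP in the gas phase that comes to 37.8 kcal/mol.

Now the starting point. So far every count has used the zero from my convention. The path itself ends on a minimum at its reactant side, and that is a starting point of its own. From that minimum, the step has a barrier in electronic energy above the minimum at the reactant end of the path at ωB97M-V/def2-TZVP//B3LYP-D3(BJ)/def2-SVP in the gas phase that comes to 39.1 kcal/mol.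

Last question: where does the step lead? The step shows a reaction energy of -6.9 kcal/mol in electronic energy between the minima at the two ends of the path at B3LYP-D3(BJ)/def2-SVP in the gas phase. The step also shows a reaction energy of -1.1 kcal/mol in electronic energy between the minima at the two ends of the path at ωB97M-V/def2-TZVP//B3LYP-D3(BJ)/def2-SVP in the gas phase.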